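In `C1COC([C:5]([CH:3]=[CH2:8])=[N+:6]=[N-:2])O1>>C1COC([C:5]2=[CH:3][CH2:8][N:2]=[N:6]2)O1`, the carbon C5 carries three groups: the diazo nitrogens N6 and N2, the vinyl group of C3 and C8, and a dioxolane ring joined through its carbon between the two oxygens. C8 is an open methylene end with no substituent, and N2 is the terminal nitrogen. C8-N2 forms and closes a ring of C5, C3, C8, N2 and N6. C3-C5 rises to a double bond, and C8-C3 and C5-N6 drop to single bonds. As drawn, from left to right, this step is a 1,5-electrocyclisation of a vinyldiazo compound to a 3H-pyrazole.

The forecaster reasoned that the dioxolane ring should tune the diazo carbon only slightly. It judged that N2 should reach the unsubstituted end C8 with ease. The chain was expected to twist only slightly on the way to the saddle point. The forecaster argued that the charge-separated diazo unit should make the reactant a high-energy species. It reasoned that trading this weakly held pi system for a new sigma bond should release a great deal of energy. The saturated C8 was expected to limit that gain somewhat.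

The height of the climb comes first. Energies are given in electronic energy at ωB97M-V/def2-TZVP//B3LYP-D3(BJ)/def2-SVP in the gas phase, unless something else is named, and a barrier is counted from the reactant at its lowest located minimum. For this closure the calculation gives a barrier of 25.9 kcal/mol in electronic energy above the reactant at its lowest located minimum at ωB97M-V/def2-TZVP//B3LYP-D3(BJ)/def2-SVP in the gas phase. The blind forecast of 18.0 kcal/mol for the barrier in electronic energy above the reactant at its lowest located minimum at ωB97M-V/def2-TZVP//B3LYP-D3(BJ)/def2-SVP in the gas phase came out 7.9 kcal/mol too low.

The same saddle point can be quoted in other kinds of energy. With the zero-point term included, the count stands at a barrier of 24.9 kcal/mol in electronic energy with zero-point energy above the reactant at its lowest located minimum at ωB97M-V/def2-TZVP//B3LYP-D3(BJ)/def2-SVP in the gas phase. Enthalpy brings a barrier of 24.3 kcal/mol in enthalpy above the reactant at its lowest located minimum at ωB97M-V/def2-TZVP//B3LYP-D3(BJ)/def2-SVP in the gas phase. Free energy then gives a barrier of 25.7 kcal/mol in free energy (harmonic, 1 atm) above the reactant at its lowest located minimum at ωB97M-V/def2-TZVP//B3LYP-D3(BJ)/def2-SVP in the gas phase. The treatment of low modes after Grimme places the entropy of each vibration between that of a harmonic oscillator and that of a free rotor, closer to the rotor the softer the vibration, while zero-point energy and enthalpy stay harmonic. This treatment yields a barrier of 25.6 kcal/mol in free energy (low modes after Grimme, 1 atm) above the reactant at its lowest located minimum at ωB97M-V/def2-TZVP//B3LYP-D3(BJ)/def2-SVP in the gas phase. A change of standard state gives a barrier of 25.7 kcal/mol in free energy (harmonic, 1 M) above the reactant at its lowest located minimum at ωB97M-V/def2-TZVP//B3LYP-D3(BJ)/def2-SVP in the gas phase and a barrier of 25.6 kcal/mol in free energy (low modes after Grimme, 1 M) above the reactant at its lowest located minimum at ωB97M-V/def2-TZVP//B3LYP-D3(BJ)/def2-SVP in the gas phase.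

A second starting point is the end of the path itself, with a barrier of 25.5 kcal/mol in electronic energy above the minimum at the reactant end of the path at ωB97M-V/def2-TZVP//B3LYP-D3(BJ)/def2-SVP in the gas phase.

The closure ends at a reaction energy of -13.7 kcal/mol in electronic energy between the separate, relaxed molecules of the two sides at ωB97M-V/def2-TZVP//B3LYP-D3(BJ)/def2-SVP in the gas phase. The blind forecast of -33.0 kcal/mol for the reaction energy in electronic energy between the separate, relaxed molecules of the two sides at ωB97M-V/def2-TZVP//B3LYP-D3(BJ)/def2-SVP in the gas phase came out 19.3 kcal/mol too low. The path gives a reaction energy of -14.0 kcal/mol in electronic energy between the minima at the two ends of the path at ωB97M-V/def2-TZVP//B3LYP-D3(BJ)/def2-SVP in the gas phase. The same two minima show a reaction energy of -6.7 kcal/mol in electronic energy between the minima at the two ends of the path at B3LYP-D3(BJ)/def2-SVP in the gas phase.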